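`N/[CH:2]=[CH:1]/[CH3:3].C/[N:6]=[CH:9]\N`

The ring to keep in mind: at the saddle point of this step the reacting atoms C2, C1, C3, H3, N6 and C9 form a ring of six atoms. The reaction as drawn is `N/[CH:2]=[CH:1]/[CH3:3].C/[N:6]=[CH:9]\N>>C[NH:6][CH:9](N)[CH:2](N)[CH:1]=[CH2:3]`. What changes in this step is this: a carbon-carbon bond forms, a hydrogen-nitrogen bond forms, a carbon-hydrogen bond breaks, a carbon-carbon single bond becomes a double bond, a carbon-carbon double bond becomes a single bond and a carbon-nitrogen double bond becomes a single bond; the class of this step holds steps that start from two molecules, taken from a public data set and computed anew, that share one pattern of such changes with it. The sorting looks at the changing bonds and at which of them share an atom, at nothing beyond in the molecules; the members hold up to 10 non-hydrogen atoms.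

Now the atoms, for my own later reference. One molecule is `[CH3:3]/[CH:1]=[CH:2]/N`, a chain of three carbons with an amino group at one end. C2 is the carbon at that end and carries the amino group and one hydrogen. C1 is the middle carbon, carries one hydrogen and is double-bonded to C2. C3 is the methyl carbon on C1, with three hydrogens, and H3 is one of those three. The double bond is drawn trans. The other molecule is `C/[N:6]=[CH:9]\N`. N6 carries a methyl group and is double-bonded to C9, and C9 carries an amino group and one hydrogen. This double bond is drawn with the methyl group and the amino group cis.

C9-C2 forms, and this bond joins the two molecules. N6-H3 forms and C3-H3 breaks. C2-C1 drops to a single bond, C3-C1 rises to a double bond, and C9-N6 drops to a single bond. The product `[CH2:3]=[CH:1][CH:2](N)[CH:9](N)[NH:6]C` is an open chain with its two amino groups on neighbouring carbons, C2 and C9, a methylene end at C3, and a secondary amine nitrogen at N6.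

In this class two molecules meet at the saddle point; its barriers here are measured from the separated molecules, at B3LYP-D3(BJ)/def2-SVP, on that level's own geometries and harmonic frequencies, each gas ideal at 1 atm, 298.15 K. A free energy of activation holds more than the electronic barrier: the changes in zero-point energy and thermal enthalpy, and the entropy change times minus the temperature. This step's barrier goes from 33.8 kcal/mol in electronic energy to 45.7 kcal/mol in free energy: by +11.9 kcal/mol. The entropy term alone comes to +13.5 kcal/mol: at the saddle point two molecules move as one unit, and free motion has turned into vibration. 34 steps of the class are counted: their median correction is +11.7 kcal/mol, and four of five run from +10.7 kcal/mol to +12.2 kcal/mol; this step's correction lies inside that range. To estimate a further step of this class, add 11.7 kcal/mol to its electronic barrier and expect to be within 1.0 kcal/mol, as for at least four in five counted steps. 33.8 kcal/mol plus 11.7 kcal/mol makes 45.5 kcal/mol; computed: 45.7 kcal/mol; the gap, 0.2 kcal/mol, lies inside the margin. With the geometries unchanged, a better level, ωB97M-V/def2-TZVP, gives this step an electronic barrier of 43.1 kcal/mol.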